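A: `C[O:10][CH:5](C(N)[CH:2]=[C:4]=N)[OH:13]` opens the first reaction, and `[H]/[N:11]=[C:14](\C(N)=O)[CH:1](N)[OH:7]` opens the second reaction. In the first reaction's molecule C5 holds a methoxy group through O10, a hydroxyl group made of O13 and H13, and one hydrogen. Next along the chain comes a carbon with an amino group, then C2, then C4. C2 is doubly bonded to C4, and C4 is doubly bonded to a terminal nitrogen that holds one hydrogen.

B: Name the groups around C14 and C1 in the second reaction's molecule.

A: C14 is doubly bonded to N11, an imine nitrogen with one hydrogen. C14 also holds a primary amide group and is joined to C1. C1 holds an amino group, one hydrogen and the hydroxyl oxygen O7.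

B: Count the bonds to hydrogen, starting at the methyl group on O10.

A: Three on the methyl group, one each on C5, on the amino-bearing carbon and on C2, two on the amino group, one on O13 and one on the terminal nitrogen: ten in the first reaction's molecule. The second reaction's molecule has one on N11, two on the amide nitrogen, one on C1, two on the amino group and one on O7: seven.

B: Show what becomes of O10 and H13.

A: The whole change is `C[O:10][CH:5](C(N)[CH:2]=[C:4]=N)[OH:13]>>[H]/N=[C:4](\[O:10]C)[CH2:2]C(N)[CH:5]=[O:13]`. O13-H13 breaks and C2-H13 forms: the hydroxyl hydrogen ends on carbon. C5-O10 breaks and C4-O10 forms: the methoxy group moves from C5 to C4. C5-O13 rises to a double bond, and C2-C4 drops to a single bond.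

B: C5 then becomes an aldehyde carbon.

A: The product `[H]/N=[C:4](\[O:10]C)[CH2:2]C(N)[CH:5]=[O:13]` has an aldehyde group at C5 and O13, a methylene group at C2, and at C4 a carbon-nitrogen double bond with the methoxy oxygen O10 attached. The hydroxyl group and the cumulated pair of double bonds are gone. At the saddle point the reacting atoms C2, C4, O10, C5, O13 and H13 form a ring of six.

B: Now the hydroxyl group on C1.

A: The second reaction is `[H]/[N:11]=[C:14](\C(N)=O)[CH:1](N)[OH:7]>>NC(=O)[C:14]1([OH:7])[NH:11][CH:1]1N`. C1-O7 breaks and C14-O7 forms: the hydroxyl group shifts to the neighbouring carbon and keeps its own hydrogen. C1-N11 forms, and C14-N11 drops to a single bond. The product `NC(=O)[C:14]1([OH:7])[NH:11][CH:1]1N` is a three-membered ring of C14, N11 and C1, with the hydroxyl and amide groups on C14 and the amino group on C1. At the saddle point the reacting atoms C1, N11, C14 and O7 form a ring of four.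

B: Set the two hydroxyl groups side by side.

A: Each reaction moves an oxygen substituent from one carbon to another within one molecule, and each turns a double bond at the receiving carbon into a single bond. In the first reaction the moving group is the methoxy group, while the hydroxyl group gives up its hydrogen and becomes a carbonyl oxygen. In the second reaction the hydroxyl group itself moves, intact, and the imine nitrogen closes a ring. The first reaction's product is an open chain with a new carbonyl group; the second reaction's product is cyclic and has the amide carbonyl it began with. On the hydrogens and the count of molecules, in the first reaction a hydrogen is among the atoms whose bonds form or break, in the second reaction none is; both start from one molecule and end as one.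

B: State the conventions, then take the methoxy shift and the hydroxyl shift.

A: Each barrier is counted from the minimum at the reactant end of the path; all stand at ωB97M-V/def2-TZVP on geometries from B3LYP-D3(BJ)/def2-SVP in the gas phase. Temperature 298.15 K; zero-point and thermal terms from a frequency calculation at B3LYP-D3(BJ)/def2-SVP. For the first reaction, in kcal/mol: 47.6 in electronic energy, 43.2 with zero-point energy, 42.9 as an enthalpy, 44.1 as a free energy (harmonic, 1 atm), 43.7 as a free energy (low modes after Grimme, 1 M). For the second reaction, in kcal/mol: 48.9 in electronic energy, 46.3 with zero-point energy, 46.2 as an enthalpy, 46.9 as a free energy (harmonic, 1 atm), 46.6 as a free energy (low modes after Grimme, 1 M).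

B: One molecule stands left of each arrow, each with its hydroxyl group.

A: A move of the standard state from 1 atm to 1 M changes neither free-energy barrier: one species goes in and one saddle point comes out in each reaction. Apart from the standard state, the last step moves the first reaction's barrier by -0.4 and the second's by -0.3 kcal/mol: the low modes' treatment after Grimme.

B: Put the methoxy shift and the hydroxyl shift next to each other.

A: Between the chain that ends open and the imine that closes to a ring, the second reaction's barrier is the higher in both: by 1.3 kcal/mol in electronic energy and by 2.9 kcal/mol in free energy (low modes after Grimme, 1 M), a gap wider by 1.6 kcal/mol.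

B: H13 changes its partner from oxygen to carbon.

A: For the hydrogen-and-methoxy shift and the hydroxyl shift, zero-point energy shifts the first reaction's barrier by -4.4 and the second reaction's by -2.6 kcal/mol; 1.8 kcal/mol lies between the two steps, and the lower one is the first reaction's. O13-H13 breaks in the ring of six; the first reaction has ten modes above 2,500 cm-1 in the reactant and nine at the saddle point; the second has seven and seven; in both the first count equals the number of bonds to hydrogen atoms. Split by the bonds to hydrogen and the remainder, of the two zero-point steps the modes above 2,500 cm-1 give -5.2 in the first reaction and -0.2 kcal/mol in the second, 5.0 kcal/mol apart, the lower in the first reaction; all other modes together give +0.8 in the first and -2.4 kcal/mol in the second. Across pairs built like the methoxy shift and the hydroxyl shift, the zero-point step is the lower where a hydrogen is among the atoms whose bonds form or break, as in 79 of 100 pairs of this kind. The modes above 2,500 cm-1 are the stretches of the bonds to hydrogen; in the first reaction the hydrogen whose bond breaks has no such stretch at the saddle point, and that stretch's zero-point energy comes off the barrier.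

B: Now place the oxygen-to-carbon hydrogen shift among its relatives.

A: Hydrogen goes from O13 to C2 here: -4.4 kcal/mol is the first reaction's zero-point step; the 107 reactions from one molecule, where a hydrogen goes from oxygen to carbon, have a median of -4.3, with the first tenth at -5.5 and the last at -3.0 kcal/mol: it lies between the two tenths.

B: And the ring of four around O7.

A: Within the family of the hydroxyl shift, among the 2,894 reactions from one molecule with no hydrogen among the atoms whose bonds form or break, whose changing bonds close a ring of four, the zero-point step has a median of -1.9 and its first and last tenth at -3.3 and -0.8 kcal/mol: the second reaction's, -2.6 kcal/mol, lies between these two tenths.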